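`COC(OC)/[C:8]([CH-:7][N+:6]#[C:2]C)=[N:4]\C`

Methyl groups sit on C2 and on N4, and a dimethoxymethyl group sits on C8, in the reaction drawn as `COC(OC)/[C:8]([CH-:7][N+:6]#[C:2]C)=[N:4]\C>>COC(OC)[c:8]1[cH:7][n:6][c:2](C)[n:4]1C`. The step drawn here, read from left to right, is a ring closure of a C-imidoyl nitrile ylide to an imidazole. The reactant is a neutral molecule that carries two formal charges, a positive one on N6 and a negative one on C7. Its five labelled atoms form an open chain, running N4, C8, C7, N6, C2, with a methyl group on each end atom. N4 is joined to C8 by a double bond, and its methyl group is its only other substituent. C8 is joined by single bonds to C7 and to the central carbon of the dimethoxymethyl group, a carbon that bears two methoxy groups and one hydrogen. C7 bears one hydrogen and stands between C8 and N6. N6 is joined to C2 by a triple bond. The two ends of the chain, N4 and C2, are the atoms that meet: C2-N4 is the one new bond, and no bond breaks as drawn. Three other bonds change order. With the product written in localised bonds, C7-C8 rises to a double bond, C8-N4 drops to a single bond, and C2-N6 passes from triple to double. What is new in the product is a five-membered ring closed at C2-N4, with no formal charges, in which N4 now bears three substituents and N6 bears none beyond its two ring bonds. Electronic energies in the gas phase, barriers from the reactant at its lowest located minimum; both levels on geometries from B3LYP-D3(BJ)/def2-SVP. This step's barrier reads 1.4 kcal/mol at B3LYP-D3(BJ)/def2-SVP and 1.8 kcal/mol at B3LYP-D3(BJ)/def2-TZVP, a move by +0.4 kcal/mol. For that change the class's median is +0.4 kcal/mol over 40 steps computed alike; eight of ten lie between -0.1 kcal/mol and +0.7 kcal/mol; this step lies inside that span. The class's median move, +0.4 kcal/mol, is small: what counts on a next step of this class computed alike is the allowance: the barrier at B3LYP-D3(BJ)/def2-SVP with the median added came within 0.5 kcal/mol of the barrier at B3LYP-D3(BJ)/def2-TZVP in eight of ten or more of these steps. For this step the sum is 1.8 kcal/mol and the barrier at B3LYP-D3(BJ)/def2-TZVP 1.8 kcal/mol: 0.0 kcal/mol apart, within the allowance; without the median added the miss is 0.4 kcal/mol; this step is itself among the 40 steps counted.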